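Which bonds have to be made and broken in `O=C[C@H:2]([C:3]#[CH:8])[O:4][CH:7]=[CH2:6]>>O=C[CH:2]=[C:3]=[CH:8][CH2:6][CH:7]=[O:4]`? C6-C8 forms and O4-C2 breaks. As drawn, from left to right, this step is a propargyl Claisen-type [3,3]-sigmatropic rearrangement to an allene.

What are you looking at in the reactant? Start at C2, the stereocentre of the molecule. It carries four different things: one hydrogen, a formyl group, the ethynyl group made of C3 and C8, and the ether oxygen O4. The other partner of O4 is C7, which bears one hydrogen and is double-bonded to C6, the methylene end of a vinyl group. C8 is the terminal alkyne carbon, and it bears one hydrogen.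

Now read the chain C6, C7, O4, C2, C3, C8 from end to end. Where are the two carbons that have to meet? They are its two terminal atoms, C6 and C8. At the saddle point the reacting atoms form a ring of six atoms.

What happens to the bonds inside the chain? C7-O4 rises to a double bond. C2-C3 rises to a double bond. C6-C7 drops to a single bond. C3-C8, a triple bond in the reactant, drops to a double bond.

And what is new in the product, `O=C[CH:2]=[C:3]=[CH:8][CH2:6][CH:7]=[O:4]`? The new bond C6-C8 makes C6 a methylene carbon between C7 and C8. C7 now bears a carbonyl oxygen, O4, as a second aldehyde group. C3 now stands between two double bonds, and C2 still bears its hydrogen and its formyl group at one end of the allene.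

Gas phase, electronic energies, barriers from the reactant at its lowest located minimum; the geometries come from B3LYP-D3(BJ)/def2-SVP. The barrier of this step: 26.2 kcal/mol at B3LYP-D3(BJ)/def2-SVP; 25.4 kcal/mol at B3LYP-D3(BJ)/def2-TZVP; the move, -0.8 kcal/mol. Among the 112 steps of its class computed alike the median move is -1.1 kcal/mol; between -1.8 kcal/mol and +0.3 kcal/mol lie eight of ten: this step lies inside that span. In eight of ten or more of these steps the class's median, added to the barrier at B3LYP-D3(BJ)/def2-SVP, gave the barrier at B3LYP-D3(BJ)/def2-TZVP to within 1.4 kcal/mol: on a next step of the class computed alike allow for that much. On this step itself 26.2 kcal/mol with the median added gives 25.1 kcal/mol, 0.3 kcal/mol from the 25.4 kcal/mol at B3LYP-D3(BJ)/def2-TZVP: within that allowance; without the median added the miss is 0.8 kcal/mol; this step is one of the 112 steps counted.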